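A: The step as drawn: `CC(C)(C)O[C@@:9](Oc1ccccc1)([N@@H+:11](CN1CCNCC1)CC1(CC(=O)O)CCCCC1)[O-:8].[nH:7]1cccc[c:2]1=[O:10]>>C(C(=O)O)C1(C[N:11]([C@@:9](Oc2ccccc2)([OH:8])OC(C)(C)C)CN2CCNCC2)CCCCC1.[OH:10][c:2]1[n:7]cccc1`. On first sight the forecaster judged the separated charges in the substrate very costly.

B: What do the structures show before we go on?

A: The step is a proton relay via 2-pyridone that turns a zwitterionic tetrahedral adduct into the neutral one. In the substrate, C9 carries O8, which has a formal negative charge, and N11, which has a formal positive charge and bears H11. In the pyridone, N7 bears H7 and C2 bears O10. Two bonds form, O8-H7 and H11-O10, and two break, N11-H11 and N7-H7.

B: What did the forecaster build on those charges?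

A: The forecaster reasoned that O8 would be a far stronger base than the pyridone nitrogen left after losing H7. It thought N11 would be unusually acidic on a carbon with three electronegative oxygens. The forecaster expected both transfers to run downhill. The forecaster pictured the reactants as well organised in a cyclic array with short contacts. Little heavy-atom reorganisation should be needed, and the barrier should be early and low.

B: And the look of the transition state?

A: The forecaster argued that the strongest driving force lay at O8, so H7 should move there first. The forecaster expected O8-H7 at the saddle to be only slightly longer than a normal hydroxyl bond. The ring should then become more basic at O10 and pull H11 from N11. H11 should sit nearer the middle of its transfer, with H11-O10 long.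

B: Then let us have the calculation. On what footing?

A: Throughout, values are gas-phase electronic energy, measured from the minimum on the reactant side, where nothing else is named; in that minimum the molecules form one complex. The coordinates and energies stem from OrbMol v2, a neural network potential. For the bonds, bond orders are of Wiberg's kind, by GFN2-xTB.

B: How high is the climb?

A: The calculation gives a barrier that comes to 5.8 kcal/mol. The blind forecast of 3.0 kcal/mol for the barrier ended up 2.8 kcal/mol too low. A single starting conformer stands behind the barrier.

B: And the two sides set against each other?

A: The step comes with a reaction energy of -0.1 kcal/mol between the path's two minima, the products lying together as one complex.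

B: Now the geometry. What do the two sides look like?

A: The reactant side has N11-H11 at 1.05 Å at the start of the path and N7-H7 at 1.05 Å at the path's start. The product side has an O8-H7 distance of 0.99 Å at the end of the path and H11-O10 at 0.99 Å in the path's last minimum.

B: What about the two bonds that break, at the saddle point?

A: That structure has N11-H11 measuring 1.15 Å at the saddle point and N7-H7 at 1.50 Å at the transition state. Their bond orders are given by N11-H11 with a bond order of 0.60 and N7-H7 with a bond order of 0.22.

B: What do the bond orders say for the rest?

A: The two bonds that form appear as O8-H7 with a bond order of 0.63 and H11-O10 with a bond order of 0.28. The two carbon-oxygen bonds appear as C9-O8 with a bond order of 1.08 and O10-C2 with a bond order of 1.34.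

B: What are the lengths of the bonds that form, taking O8 first?

A: The saddle point has O8-H7 of length 1.07 Å at the saddle point. The guess of 1.10 Å for O8-H7 turned out 0.03 Å too long.

B: And on O10?

A: There the computed structure shows H11-O10 of length 1.39 Å at the saddle point. The forecast of 1.32 Å for H11-O10 ended up 0.07 Å too short. The potential was built to copy ωB97M-V in def2-TZVPD. A correction fitted to DFT on similar steps lowered the energy of the saddle point by three tenths of a kcal/mol.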